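The cyanomethyl member: `N#CC/[CH:8]=[CH:7]/[CH2:3][B:1](Cl)Cl>>N#CC[C@H:8]([CH:7]=[CH2:3])[B:1](Cl)Cl`. The fluoro member: `F/[CH:8]=[CH:7]/[CH2:3][B:1](Cl)Cl>>F[C@H:8]([CH:7]=[CH2:3])[B:1](Cl)Cl`.

Taken from left to right as drawn, each of the two reactions is a 1,3-borotropic shift of an allylboron compound.

The single change between the two members is one group: a cyanomethyl group in the cyanomethyl member, a fluorine atom in the fluoro member. Left-hand side of each reaction: a dichloroboryl group on the methylene carbon C3, and C3 joined to C7 of the C7-C8 double bond. Right-hand side: the isomer with the dichloroboryl group on C8, and a vinyl group on C8 made up of C7 and the terminal methylene C3. New on the right: the B1-C8 bond. Gone: the B1-C3 bond. C3-C7 rises to a double bond, and C7-C8 drops to a single bond. The changed group sits on C8 on both sides, so right on an atom whose bonds change, joined through its methylene carbon in the cyanomethyl member and directly as fluorine in the fluoro member.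

What is compared throughout is the electronic reaction energy in the gas phase; either member's reaction energy is a difference between the reactant and the product, each at its lowest located minimum: right-hand side less left-hand side; the same structures, those optimised at B3LYP-D3(BJ)/def2-SVP, are used at both levels; two reaction energies within 1.0 kcal/mol of each other are too close to call; otherwise the more negative one is named as the lower.

The cyanomethyl member's reaction energy at M06-2X/def2-TZVP amounts to 2.2 kcal/mol, the fluoro member's to 3.8 kcal/mol: the cyanomethyl member is lower in reaction energy by 1.6 kcal/mol.

The cyanomethyl member has a reaction energy of 2.2 kcal/mol at ωB97M-V/def2-TZVP, the fluoro member one of 3.7 kcal/mol: a difference of 1.5 kcal/mol, and the cyanomethyl member lies lower.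

On paper, the fluoro member's reaction forwards and the cyanomethyl member's backwards add up to an exchange, whose energy is the fluoro member's reaction energy less the cyanomethyl member's.

Between M06-2X/def2-TZVP and ωB97M-V/def2-TZVP the shifts in reaction energy are 0.0 kcal/mol for the cyanomethyl member, -0.1 kcal/mol for the fluoro member; the difference reads +1.6 kcal/mol at M06-2X/def2-TZVP and +1.5 kcal/mol at ωB97M-V/def2-TZVP and so changes by 0.1 kcal/mol.

From 95 reactions of this class 130 pairs were formed and counted: this change of level shifts a reaction energy by 0.4 kcal/mol and the difference within a pair by 0.6 kcal/mol, median sizes; in eight pairs out of ten the difference changes by at most 1.0 kcal/mol; a lower member is named at M06-2X/def2-TZVP in 99 pairs; at ωB97M-V/def2-TZVP that member stays lower in 95, gives way in none, and the call is too close in 4; this pair was itself counted for the class.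

In the case of one more pair from this class, no correction is applied: the difference at M06-2X/def2-TZVP is taken over at ωB97M-V/def2-TZVP, and eight times out of ten that misses by 1.0 kcal/mol or less; the ranking is kept in 95 of 99 ranked pairs; single reaction energies are shifted no more than differences in this class: 0.4 kcal/mol against 0.6 kcal/mol in the median; what is measured is the change of level, not the error of either level.

For this pair the rule is off by 0.1 kcal/mol, a miss within the 1.0 kcal/mol that covers eight pairs in ten; the ranking is the same both times: the cyanomethyl member lies lower at M06-2X/def2-TZVP and at ωB97M-V/def2-TZVP.

How often such an estimate holds was counted on some computed cases of the class; for further cases it may hold less often.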